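`C/[N:7]=[CH:5]\[OH:6].N=[C:9]=[NH:1]`

Let us start with the bonds. N1-H6 forms and N7-C9 forms, while O6-H6 breaks. That is what we read off when we set `C/[N:7]=[CH:5]\[OH:6]` and `N=[C:9]=[NH:1]` beside the product `[H]/N=[C:9](/[NH2:1])[N:7](C)[CH:5]=[O:6]`. H6 leaves the hydroxyl oxygen O6 and ends on N1 of the second molecule. N7, the nitrogen that carries the methyl group, becomes attached to the central carbon C9. Around these changes the drawn bonds rearrange as well: C5-O6 rises to a double bond, N7-C5 drops to a single bond, and C9-N1 drops to a single bond. We follow the reacting atoms round on the board: N1, H6, O6, C5, N7, C9 and back to N1. At the saddle point these reacting atoms form a ring of six atoms.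

We have one set of geometries, namely the saddle point and the minima on both sides of it, all optimised at B3LYP-D3(BJ)/def2-SVP. Every other level is a single point on those structures. What we want to ask now is this: how high is the barrier at the geometry's own level, and what do the other levels give for the same step? By how much does each of them differ from the geometry's own level, and in which direction?

We fix our convention before any number goes on the board: the level is B3LYP-D3(BJ)/def2-SVP in the gas phase and the energies are given in electronic energy, unless something else is named; a barrier is counted from the separated molecules. For the climb from the two separated molecules to the six-membered saddle point, with the saddle point and the minima on both sides kept as optimised at B3LYP-D3(BJ)/def2-SVP, the barrier in electronic energy above the separated molecules in the gas phase comes to 17.7 kcal/mol at B3LYP-D3(BJ)/def2-SVP, 23.3 kcal/mol at B3LYP/def2-SVP, 24.5 kcal/mol at M06-2X/def2-TZVP and 24.2 kcal/mol at ωB97M-V/def2-TZVP.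

Now we write the differences underneath, taking the levels in the same order. We begin with the level that keeps the basis set of the optimisation: set against B3LYP-D3(BJ)/def2-SVP, B3LYP/def2-SVP//B3LYP-D3(BJ)/def2-SVP raises the barrier, counted from the separated molecules, by 5.6 kcal/mol, both in electronic energy in the gas phase. Next on the board, set against B3LYP-D3(BJ)/def2-SVP, M06-2X/def2-TZVP//B3LYP-D3(BJ)/def2-SVP raises the barrier, counted from the separated molecules, by 6.8 kcal/mol, both in electronic energy in the gas phase. And for the remaining level, set against B3LYP-D3(BJ)/def2-SVP, ωB97M-V/def2-TZVP//B3LYP-D3(BJ)/def2-SVP raises the barrier, counted from the separated molecules, by 6.4 kcal/mol, both in electronic energy in the gas phase.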